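`COC(=O)[C:2]#[N+:3][N-:9]C.c1coc([CH:1]=[O:4])n1`

A methyl ester group sits on C2 of `COC(=O)[C:2]#[N+:3][N-:9]C`, and a methyl group sits on N9 at the other end of the chain of C2, N3 and N9. In `c1coc([CH:1]=[O:4])n1`, the carbonyl carbon C1 carries one hydrogen and an oxazole ring, attached through the ring carbon that lies between the ring oxygen and the ring nitrogen; O4 is the carbonyl oxygen. The reaction as drawn is `COC(=O)[C:2]#[N+:3][N-:9]C.c1coc([CH:1]=[O:4])n1>>COC(=O)[C:2]1=[N:3][N:9](C)[C@H:1](c2ncco2)[O:4]1`. As drawn, from left to right, this step is a 1,3-dipolar cycloaddition of a nitrile imine to a carbonyl group.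

In the chain, C2 is joined to N3 by a triple bond, N3 bears a formal positive charge and N9 a formal negative charge. The two ends of this chain, C2 and N9, are the atoms that take up the carbonyl group, and the drawn product pairs C2 with O4 and N9 with C1. Two bonds form: C2-O4 and N9-C1. The triple bond C2-N3 drops to a double bond, and the double bond O4-C1 drops to a single bond. At the saddle point, the reacting atoms C1, C2, N3, N9 and O4 form a ring of five atoms.

The product contains a new five-membered ring made of two carbon atoms, two nitrogen atoms and one oxygen atom, and it carries no formal charges. In this ring, C2 bears the ester group, N9 bears the methyl group, and C1 bears the hydrogen and the oxazole ring. C1 is drawn as a stereocentre with one specified configuration.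

Barriers from the separated molecules, in electronic energy, in the gas phase, on geometries optimised at B3LYP-D3(BJ)/def2-SVP. The barrier of this step: 8.9 kcal/mol at M06-2X/def2-TZVP; 6.0 kcal/mol at ωB97M-V/def2-TZVP; the move, -2.9 kcal/mol. For that change the class's median is -2.0 kcal/mol over 39 steps computed alike; eight of ten lie between -3.3 kcal/mol and -1.5 kcal/mol; this step lies inside that span. A next step of this class computed alike: its barrier at M06-2X/def2-TZVP plus the class's median, give or take 1.3 kcal/mol, is what to expect at ωB97M-V/def2-TZVP: it held in eight of ten or more of these steps. On this step itself 8.9 kcal/mol with the median added gives 6.9 kcal/mol, 0.9 kcal/mol from the 6.0 kcal/mol at ωB97M-V/def2-TZVP: within that allowance; without the median added the miss is 2.9 kcal/mol; this step is one of the 39 steps counted.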